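`c1cc([C:9]#[CH:5])ccn1.C[S:8][OH:1]`

Two bonds have to be made, C9-H1 and C5-S8, and one has to be broken, O1-H1, in the reaction as drawn: `c1cc([C:9]#[CH:5])ccn1.C[S:8][OH:1]>>C[S@:8](/[CH:5]=[CH:9]/c1ccncc1)=[O:1]`. The step drawn here, read from left to right, is a syn addition of a sulfenic acid to an alkyne over five centres, giving the vinyl sulfoxide. One molecule is a pyridine ring carrying an ethynyl group on the carbon opposite the ring nitrogen. In that group C9 is the inner alkyne carbon, bonded to the ring, and C5 is the terminal carbon, which bears one hydrogen. The other molecule is methanesulfenic acid: S8 bears a methyl group and O1, and O1 bears H1. Hydrogen H1 passes from O1 to C9, and S8 attaches at C5. In the product C5 bears sulfur and its own hydrogen, C9 bears the ring and the former H1, and C9-C5 is a double bond where the alkyne has a triple bond. The sulfur now bears the methyl group, C5 and an oxygen drawn with a double bond, and the drawing places S8 and the pyridine ring on opposite sides of C9-C5.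

The two barriers told here count from the separated molecules; in this class two molecules meet at the saddle point; all at B3LYP-D3(BJ)/def2-SVP in the gas phase, the geometries and harmonic frequencies too. A barrier with zero-point energy is the electronic barrier plus the change in the energy that vibrations retain at absolute zero. The electronic barrier of this step, 8.9 kcal/mol, becomes 8.2 kcal/mol with zero-point energy: the correction amounts to -0.7 kcal/mol. Among 338 steps of this class the correction runs from -1.6 kcal/mol to -0.7 kcal/mol in four cases of five, with -1.3 kcal/mol as its median; the step told here lies at the upper end of that range. Expect a further step's barrier with zero-point energy to be its electronic barrier less 1.3 kcal/mol, with a margin of 0.6 kcal/mol, as in at least four of five counted steps of the class. On this step the rule predicts 7.6 kcal/mol, the calculation finds 8.2 kcal/mol, 0.6 kcal/mol away, inside the margin.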